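`FC(F)(F)[C:8]#[N+:4][O-:5].c1coc([C:2]#[N:1])n1`

How high is the barrier of this step, and what is to be allowed for on a next step of its class?

A trifluoromethyl group sits on C8 of the nitrile oxide and an oxazole ring sits on C2 of the nitrile, as the reaction shows: `FC(F)(F)[C:8]#[N+:4][O-:5].c1coc([C:2]#[N:1])n1>>FC(F)(F)[c:8]1[n:4][o:5][c:2](-c2ncco2)[n:1]1`. As drawn, from left to right, this step is a 1,3-dipolar cycloaddition of a nitrile oxide to a nitrile.

The nitrile oxide is a chain of C8, N4 and O5. C8 carries a triple bond to N4, N4 bears the positive formal charge, and O5, joined to N4 by a single bond, bears the negative one. The carbon of the trifluoromethyl group is the other neighbour of C8. The nitrile is an oxazole with a cyano group on the ring carbon that stands between the ring oxygen and the ring nitrogen. C2 is the carbon of that cyano group, and N1 is its terminal nitrogen, joined to C2 by a triple bond. The reacting atoms carry no hydrogen; the two hydrogens of the system stand on the remaining carbons of the oxazole ring.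

Two bonds form in this step: C8-N1 joins the carbon end of the nitrile oxide to the nitrogen of the cyano group, and O5-C2 joins its oxygen end to the cyano carbon. C8-N4 drops from a triple to a double bond, and N1-C2 drops from a triple to a double bond. N4-O5 is drawn as a single bond on both sides. The product carries no formal charges as drawn: it holds a new five-membered ring closed by C8-N1 and O5-C2, with the trifluoromethyl group on C8 and the oxazole ring on C2.

Electronic energies in the gas phase, barriers from the separated molecules; both levels on geometries from B3LYP-D3(BJ)/def2-SVP. The barrier of this step: 15.2 kcal/mol at B3LYP/def2-SVP; 11.0 kcal/mol at B3LYP-D3(BJ)/def2-SVP; the move, -4.2 kcal/mol. Its class, 56 steps computed alike, has a median of -4.9 kcal/mol for that change, with eight of ten from -5.7 kcal/mol to -4.2 kcal/mol: this step lies at the upper edge of that span. The barrier at B3LYP/def2-SVP with the class's median added came within 0.8 kcal/mol of the barrier at B3LYP-D3(BJ)/def2-SVP in eight of ten or more of these steps: allow for as much on a next step of the class. On this step itself 15.2 kcal/mol with the median added gives 10.3 kcal/mol, 0.7 kcal/mol from the 11.0 kcal/mol at B3LYP-D3(BJ)/def2-SVP: within that allowance; without the median added the miss is 4.2 kcal/mol; this step is itself among the 56 steps counted.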